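Which bonds change in the step `C[Si:3](C)(C)[N:1](c1cc(F)cc(F)c1)[CH:6]=[O:9]>>C[Si:3](C)(C)[O:9]/[CH:6]=[N:1]/c1cc(F)cc(F)c1`, and how high is its barrier?

Si3-O9 has to form and Si3-N1 has to break. In the same step N1-C6 rises to a double bond and C6-O9 drops to a single bond. That makes one bond formed, one bond broken and two bonds that change their order, all among the four atoms Si3, N1, C6 and O9.

Take the reactant atom by atom. Si3 is the silicon of a trimethylsilyl group, and its fourth bond goes to N1. N1 has three neighbours: Si3, a carbon of the benzene ring, and C6. The ring has six carbons, and its two fluorine atoms stand meta to N1. C6 carries one hydrogen and has a double bond to O9, and O9 has no other neighbour.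

Now the product. Si3 keeps its three methyl groups and again has four neighbours, with O9 in the place of N1. O9 stands between Si3 and C6, joined to each by a single bond. C6 keeps its hydrogen and has a double bond to N1. N1 now has two neighbours, C6 and the ring carbon. The fluorinated ring comes through the step as drawn, and both structures are neutral.

N1-C6 and C6-O9 both survive the step, each with a changed order. The trimethylsilyl group therefore travels from one end of the chain N1, C6, O9 to the other end, and the height of that passage is the question left.

Energies are electronic, at B3LYP-D3(BJ)/def2-SVP; the barrier is counted from the minimum at the reactant end of the path; each number in a solvent rests on single points at the gas-phase geometries and is set against the gas phase; 0.5 kcal/mol or less counts as about the same.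

For this passage of Si3 from N1 to O9, the calculation finds a barrier of 19.8 kcal/mol in the gas phase.

For acetonitrile, the conductor-like model raises the barrier by 0.8 kcal/mol; SMD raises it by 0.2 kcal/mol: the second counts as about the same as in the gas phase.

For toluene, the conductor-like model raises the barrier by 0.4 kcal/mol; SMD raises it by 0.1 kcal/mol: both count as about the same as in the gas phase.

Acetonitrile and toluene leave the barrier about where the other does, 0.4 kcal/mol apart, both in the conductor-like model.

Charges are IAO charges.

The labelled atoms are the silicon Si3 of the trimethylsilyl group, the nitrogen N1 that carries the ring, and the formyl carbon C6 and oxygen O9 as drawn in the reactant; at them Si3-O9 forms, Si3-N1 breaks, N1-C6 rises to a double bond and C6-O9 drops to a single bond.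

Signs aside, the labelled atoms bear about as much charge at the transition state as at the reactant end of the path.

Of every 100 steps computed alike whose labelled atoms bear about as much charge, signs aside, at the transition state, acetonitrile in the conductor-like model lowers the barrier in 46, leaves it about the same in 36 and raises it in 18: this step is one of the 18 with the higher barrier; in SMD acetonitrile leaves this step's barrier about the same.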